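`C[N:9]1[C:6](=[O:8])[C:4](=O)[C:5](Cl)=[C:3]1c1c(F)c(F)c(F)c(F)c1F>>C/[N:9]=[C:3](\c1c(F)c(F)c(F)c(F)c1F)[C:5](Cl)=[C:4]=O.[C-:6]#[O+:8]`

`C[N:9]1[C:6](=[O:8])[C:4](=O)[C:5](Cl)=[C:3]1c1cccc(C#N)c1>>C/[N:9]=[C:3](\c1cccc(C#N)c1)[C:5](Cl)=[C:4]=O.[C-:6]#[O+:8]`

Read from left to right, both reactions drawn here are of one class: each is a loss of carbon monoxide from a pyrrole-2,3-dione to an imidoylketene.

The single change between the two structures is the aryl group on C3: the pentafluorophenyl member carries a benzene ring with fluorine on all five free positions, and the 3-cyanophenyl member carries a benzene ring with one cyano group, meta to the point of attachment. The rest of the drawing is the same in both. Each reactant contains a five-membered ring of four carbons and one nitrogen. N9 bears a methyl group and is joined to the carbonyl carbon C6, whose oxygen is O8. C6 is joined to C4, a second carbonyl carbon, and C4 to C5, which bears chlorine. C5 is double-bonded to C3, and C3 closes the ring to N9. In both reactions two bonds break, N9-C6 and C6-C4, and C6 leaves the ring with O8 as carbon monoxide. In the same step, N9-C3 rises to a double bond, C5-C3 drops to a single bond, C4-C5 rises to a double bond, and C6-O8 rises to a triple bond. The varied group stands on C3, an atom in neither broken bond. C3 is directly bonded to N9, one end of the broken N9-C6 bond, and is itself an end of N9-C3 and C5-C3. Besides carbon monoxide, each reaction gives an imidoylketene, with the methyl group on N9, the aryl group on C3, chlorine on C5 and the ketene oxygen on C4.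

Both members' barriers are counted from the reactant at its lowest located minimum; the numbers compared are electronic energies in the gas phase; no lower barrier is named where the two lie within 1.0 kcal/mol; no structure is optimised anew for either level: the geometries are those of B3LYP-D3(BJ)/def2-SVP.

At B3LYP-D3(BJ)/def2-SVP the calculation gives 48.2 kcal/mol for the pentafluorophenyl member and 49.8 kcal/mol for the 3-cyanophenyl member, a gap of 1.6 kcal/mol with the pentafluorophenyl member as the lower.

At B3LYP-D3(BJ)/def2-TZVP the barrier is 43.1 kcal/mol for the pentafluorophenyl member and 44.7 kcal/mol for the 3-cyanophenyl member, a gap of 1.6 kcal/mol with the pentafluorophenyl member as the lower.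

The pentafluorophenyl member's barrier moves by -5.1 kcal/mol from B3LYP-D3(BJ)/def2-SVP to B3LYP-D3(BJ)/def2-TZVP, the 3-cyanophenyl member's by -5.1 kcal/mol; the gap, the 3-cyanophenyl member's barrier less the pentafluorophenyl member's, stays at +1.6 kcal/mol: unchanged to the tenth.

Among 202 counted pairs that 139 reactions of the class form, the median size of a barrier's move is 5.1 kcal/mol, that of a gap's move 0.3 kcal/mol; 0.5 kcal/mol or less is the move of eight gaps in ten; counted over the 139 pairs whose gap is called at B3LYP-D3(BJ)/def2-SVP: the same order at B3LYP-D3(BJ)/def2-TZVP in 126, the other order in none, too close to call in 13; this pair is one of those counted.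

Turning to a further pair of the class, the gap at B3LYP-D3(BJ)/def2-SVP carries over to B3LYP-D3(BJ)/def2-TZVP as it is, within 0.5 kcal/mol in eight cases of ten; against a gap's 0.3 kcal/mol, a barrier's own median move is 5.1 kcal/mol: twice as much or more; the 0.5 kcal/mol comes from the spread of the gaps' moves and says nothing of the error of either level.

Worked on this pair: a move of 0.0 kcal/mol, within the allowance of 0.5 kcal/mol; and the order stands: the lower barrier is the pentafluorophenyl member's at B3LYP-D3(BJ)/def2-SVP and at B3LYP-D3(BJ)/def2-TZVP.

How often such an estimate holds was counted on some computed cases of the class; for further cases it may hold less often.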